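`[CH:5]#[N+:9][O-:3].C[C:7](C)=[CH2:8]>>C[C:7]1(C)[CH:5]=[N:9][O:3][CH2:8]1`

`Fc1cccc([C:5]#[N+:9][O-:3])c1.C[C:7](C)=[CH2:8]>>C[C:7]1(C)[C:5](c2cccc(F)c2)=[N:9][O:3][CH2:8]1`

One class holds both reactions shown: taken from left to right as drawn, either one is a 1,3-dipolar cycloaddition of a nitrile oxide to an alkene.

Same in both members: the alkene on the left-hand side, with a methylene end at C8 double-bonded to C7, and two methyl groups on C7. Its partner there is the nitrile oxide: C5 triple-bonded to N9, N9 bonded to O3, a formal positive charge on N9 and a formal negative charge on O3. So the left-hand side is two separate molecules. The right-hand side is one neutral molecule with a five-membered ring, closed through C5, N9, O3, C8 and C7 in that order. Two bonds are new there: C5-C7 forms and O3-C8 forms. C7-C8 drops to a single bond and C5-N9 drops to a double bond. The formal charges on N9 and O3 are gone.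

The one group that is changed sits on C5: a hydrogen atom in the hydrogen member, a 3-fluorophenyl ring in the 3-fluorophenyl member, joined to C5 through a ring carbon. It stands there on both sides of the reaction, directly on an atom whose bonds change. The fluorine of that ring lies further off, two ring bonds from the carbon joined to C5.

Reactants and products keep the structures optimised at B3LYP-D3(BJ)/def2-SVP, where their harmonic frequencies are computed as well; the level B3LYP-D3(BJ)/def2-SVP and the gas phase are common to the four reaction energies; which member has the lower, that is the more negative, reaction energy is said only for differences above 1.0 kcal/mol; a reaction energy is, for both members, the difference between the separate, relaxed molecules of the two sides, left-hand side subtracted from right-hand side; the conditions behind a free energy are an ideal gas at 1 atm for each molecule, and 298.15 K; two molecules end as one in both reactions: translation and rotation are given up for vibration, a loss of entropy that the free energy counts and the electronic energy does not.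

The reaction energies in electronic energy are -39.8 kcal/mol (the hydrogen member) and -39.6 kcal/mol (the 3-fluorophenyl member); the two differ by 0.2 kcal/mol: too close to call.

Taken in free energy, the reaction energy is -23.1 kcal/mol in the hydrogen member's case and -21.5 kcal/mol in the 3-fluorophenyl member's: the hydrogen member is lower in reaction energy by 1.6 kcal/mol.

The 3-fluorophenyl member's reaction energy less the hydrogen member's equals the energy of an exchange on paper, in which the 3-fluorophenyl member's reaction runs forwards and the hydrogen member's backwards.

On going from electronic energy to free energy the reaction energy of the hydrogen member shifts by +16.7 kcal/mol, the one of the 3-fluorophenyl member by +18.1 kcal/mol; the difference reads +0.2 kcal/mol in electronic energy and +1.6 kcal/mol in free energy and so changes by 1.4 kcal/mol.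

Within the class (865 counted pairs from 961 reactions), the median sizes are 17.2 kcal/mol for the shift of a reaction energy and 0.5 kcal/mol for the change of a difference; in eight pairs out of ten the change stays at 1.0 kcal/mol or less; of 624 pairs with a lower member in electronic energy, that member is still the lower in free energy in 553, the other one in none, and the call is too close in 71; this pair is one of the pairs counted for the class.

On a further pair from this class, take the difference as it stands in electronic energy and use that value in free energy: eight pairs out of ten stay within 1.0 kcal/mol; the ranking is kept in 553 of 624 ranked pairs; single reaction energies are shifted at least twice as much, 17.2 kcal/mol against 0.5 kcal/mol in the median; what is measured is the change of the kind of energy, not the error of the harmonic treatment.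

This pair: a change of 1.4 kcal/mol in the difference, outside the 1.0 kcal/mol that covers eight pairs in ten; no ranking can be given in electronic energy; in free energy the hydrogen member is the lower.

How often such an estimate holds was counted on some computed cases of the class; for further cases it may hold less often.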